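In `C=CC[N+:4](=[CH2:2])[O-:1].CC(=O)O[CH:5]=[CH2:7]>>C=CC[N:4]1[CH2:2][C@@H:5](OC(C)=O)[CH2:7][O:1]1`, C2-C5 forms and O1-C7 forms, while C2-N4 drops to a single bond and C5-C7 drops to a single bond. No link between atoms is lost outright: each of the two double bonds gives up its second bond, and two new single bonds appear. The first partner is a nitrone, `C=CC[N+:4](=[CH2:2])[O-:1]`: N4 carries a formal positive charge, O1 carries a formal negative charge, and C2 is the methylene end of the double bond to N4. An allyl group stands on N4; its carbon-carbon double bond bears no label and reappears unchanged in the product. The second partner is vinyl acetate, `[CH2:7]=[CH:5]OC(C)=O`, whose double bond joins C5, the carbon that carries the acetoxy group, to the terminal methylene carbon C7. The labels fix which end joins which: C2 bonds to the substituted carbon C5, and O1 bonds to the unsubstituted carbon C7. Reading round the product `C=CC[N:4]1[CH2:2][C@@H:5](OC(C)=O)[CH2:7][O:1]1`, the ring runs from O1 to N4, C2, C5 and C7 and closes back on O1, a ring of five atoms with one oxygen, one nitrogen and three carbons. C5 is the one ring carbon bonded to neither N4 nor O1, and it is drawn as a stereocentre. The formal charges of N4 and O1 are gone in the product, which is neutral at every atom as drawn. Both new bonds belong to a single step, and at its saddle point the reacting atoms form a ring of five atoms in an endo transition state. How high is that saddle point? Energies are electronic, at B3LYP-D3(BJ)/def2-SVP; the barrier is counted from the complex of the two partners; each number in a solvent rests on single points at the gas-phase geometries and is set against the gas phase; 0.5 kcal/mol or less counts as about the same. The calculation gives this addition a barrier of 13.0 kcal/mol in the gas phase. For acetonitrile, the conductor-like model raises the barrier by 1.8 kcal/mol; SMD raises it by 1.2 kcal/mol. For toluene, the conductor-like model raises the barrier by 0.9 kcal/mol; SMD raises it by 0.5 kcal/mol: the second counts as about the same as in the gas phase. Of the two solvents in the conductor-like model, acetonitrile gives the higher barrier, by 0.9 kcal/mol. By charge is meant the IAO charge. The labelled atoms are O1 and N4 of the nitrone, its methylene carbon C2, and the two vinyl carbons C5 and C7; at them C2-C5 forms, O1-C7 forms, C2-N4 drops to a single bond and C5-C7 drops to a single bond. Signs aside, the labelled atoms bear 0.36 e less charge at the transition state than at the reactant end of the path. Take 100 steps computed alike whose labelled atoms bear over 0.10 e less charge, signs aside, at the transition state: acetonitrile in the conductor-like model lowers the barrier in 31 of them, leaves it about the same in 36 and raises it in 33; this step is among the 33 with the higher barrier; in SMD acetonitrile raises this step's barrier.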